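`C[Si](C)(C)C[C@@:5]1(C)[CH2:1][CH:9]=[N:2]1>>C[Si](C)(C)C/[C:5](C)=[N:2]/[CH:9]=[CH2:1]`

`C[C@@:5]1(c2ccncc2)[CH2:1][CH:9]=[N:2]1>>C/[C:5](c1ccncc1)=[N:2]\[CH:9]=[CH2:1]`

The pair shown is made of two reactions of a single class: each time, from left to right as drawn, a four-electron ring opening of a 1-azetine.

The (trimethylsilyl)methyl member and the 4-pyridyl member start from the same four-membered ring, made of C5, C1, C9 and N2, with a methyl group on C5. On the left-hand side of each, C1 is a ring methylene, C9 carries one hydrogen, and C9 and N2 share the double bond. On the right-hand side of each, the ring is gone and the same four atoms form an open chain, running C1, C9, N2, C5. The C1-C5 bond breaks. C1-C9 rises to a double bond, and C1 is now a methylene end. N2-C5 rises to a double bond. C9-N2 drops to a single bond. The one group changed from member to member stands on C5, an atom whose bonds change. In the (trimethylsilyl)methyl member, C5 carries a methylene carbon, and that carbon carries a silicon atom with three methyl groups, so the silicon stands one atom further off. In the 4-pyridyl member, C5 carries the pyridine ring directly, through a ring carbon. On the left-hand side, this group is on a ring carbon; on the right-hand side, it is on the carbon at the end of the chain, double-bonded to N2.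

A difference of 1.0 kcal/mol or less is too close to call; above that, the lower reaction energy is the more negative or less positive one; the reaction energies compared are electronic ones, for the gas phase; either member's reaction energy is a difference between the reactant and the product, each at its lowest located minimum: right-hand side less left-hand side; the four numbers rest on the structures optimised at B3LYP-D3(BJ)/def2-SVP.

Taken at M06-2X/def2-TZVP, the reaction energy is -9.3 kcal/mol in the (trimethylsilyl)methyl member's case and -7.4 kcal/mol in the 4-pyridyl member's; the (trimethylsilyl)methyl member's reaction energy is the lower of the two, by 1.9 kcal/mol.

The reaction energies at ωB97M-V/def2-TZVP are -7.0 kcal/mol (the (trimethylsilyl)methyl member) and -4.7 kcal/mol (the 4-pyridyl member): the (trimethylsilyl)methyl member is lower in reaction energy by 2.3 kcal/mol.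

Run the 4-pyridyl member's reaction forwards and the (trimethylsilyl)methyl member's backwards, on paper: the energy of that exchange is the 4-pyridyl member's reaction energy less the (trimethylsilyl)methyl member's.

The step from M06-2X/def2-TZVP to ωB97M-V/def2-TZVP changes the reaction energy of the (trimethylsilyl)methyl member by +2.3 kcal/mol and that of the 4-pyridyl member by +2.7 kcal/mol; the difference was +1.9 kcal/mol and becomes +2.3 kcal/mol: a change of 0.4 kcal/mol.

Within the class (399 counted pairs from 336 reactions), by size, reaction energies shift by 2.1 kcal/mol in the median and differences change by 0.2 kcal/mol; eight in ten differences change by no more than 0.6 kcal/mol; ranking is possible at M06-2X/def2-TZVP for 296 pairs: at ωB97M-V/def2-TZVP the ranking comes out the same in 273, opposite in none, too close to call in 23; this pair is one of the pairs counted for the class.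

If a pair is a new one of this class, estimate the difference at ωB97M-V/def2-TZVP by the one at M06-2X/def2-TZVP; eight times out of ten the two lie within 0.6 kcal/mol; of the 296 ranked pairs the ranking survives in 273; single reaction energies are shifted at least twice as much, 2.1 kcal/mol against 0.2 kcal/mol in the median; the 0.6 kcal/mol reflects how the differences scatter, not how accurate either level is.

This pair's own difference changes by 0.4 kcal/mol between the two settings, within the rule's 0.6 kcal/mol; at M06-2X/def2-TZVP as at ωB97M-V/def2-TZVP, the lower reaction energy belongs to the (trimethylsilyl)methyl member.

How often such an estimate holds was counted on some computed cases of the class; for further cases it may hold less often.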